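`C[C:8](=[O:4])[C@H:9](C(F)F)[SiH3:5]`

C8 carries a methyl group and a double bond to O4. Its neighbour C9 carries a hydrogen, a difluoromethyl group and the silyl group with Si5. Silicon therefore sits on the carbon next to the carbonyl carbon. I write the step out: `C[C:8](=[O:4])[C@H:9](C(F)F)[SiH3:5]>>C/[C:8]([O:4][SiH3:5])=[CH:9]\C(F)F`. As drawn, from left to right, this step is a 1,3-shift of a silyl group from carbon to oxygen.

Now I read the bonds. Si5-C9 breaks. Si5-O4 forms. C8-O4 drops to a single bond. C9-C8 rises to a double bond. On the right, oxygen carries the silicon, and C9 keeps its hydrogen and its difluoromethyl group.

I take the climb first. The forecaster pictured silicon bridging C9 and O4 in one arrangement. It reasoned that silicon must pass through a pentacoordinate-like geometry with long partial bonds to both atoms. The forecaster judged that this passage would be demanding. It argued that C9 should gather negative charge as silicon leaves. The forecaster reasoned that the difluoromethyl group would stabilise that charge and bring the barrier down. The forecaster thought the acyl group on C8 would spread the same charge.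

Then the end point. A silicon-oxygen bond should be stronger than a silicon-carbon bond, and that should drive the step. The forecaster assumed that the carbon-carbon double bond would partly repay the lost carbonyl bond. It expected the oxygen lone pairs to add conjugation to the new alkene. From the structures one would expect the product to lie below the reactant.

I fix the ground rules for the energies before I go on. Energies are given in electronic energy at ωB97M-V/def2-TZVP//B3LYP-D3(BJ)/def2-SVP in the gas phase, unless something else is named, and a barrier is counted from the reactant at its lowest located minimum.

The saddle point comes first. The calculation gives a 26.5 kcal/mol barrier in electronic energy above the reactant at its lowest located minimum at ωB97M-V/def2-TZVP//B3LYP-D3(BJ)/def2-SVP in the gas phase. The blind forecast of 33.0 kcal/mol for the barrier in electronic energy above the reactant at its lowest located minimum at ωB97M-V/def2-TZVP//B3LYP-D3(BJ)/def2-SVP in the gas phase was 6.5 kcal/mol too high.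

Now the zero. The minimum at the reactant end of the path is a starting point of its own. I count from it and get a 24.7 kcal/mol barrier in electronic energy above the minimum at the reactant end of the path at ωB97M-V/def2-TZVP//B3LYP-D3(BJ)/def2-SVP in the gas phase.

Next the level. I freeze the geometries and change only the method for the energies. With the saddle point and the minima on both sides kept as optimised at B3LYP-D3(BJ)/def2-SVP, the barrier in electronic energy above the reactant at its lowest located minimum in the gas phase comes to 29.4 kcal/mol at B3LYP-D3(BJ)/def2-SVP, 31.0 kcal/mol at M06-2X/6-311+G(d,p), 29.5 kcal/mol at M06-2X/6-31G(d), 27.6 kcal/mol at M06-2X/def2-TZVP and 26.5 kcal/mol at ωB97M-V/def2-TZVP. I hold each new level against the geometry's own, one at a time. In electronic energy in the gas phase, the change from B3LYP-D3(BJ)/def2-SVP to M06-2X/6-31G(d)//B3LYP-D3(BJ)/def2-SVP moves the barrier, counted from the reactant at its lowest located minimum, by 0.1 kcal/mol, which counts as about the same. Next, in electronic energy in the gas phase, the change from B3LYP-D3(BJ)/def2-SVP to M06-2X/6-311+G(d,p)//B3LYP-D3(BJ)/def2-SVP raises the barrier, counted from the reactant at its lowest located minimum, by 1.6 kcal/mol. Then, in electronic energy in the gas phase, the change from B3LYP-D3(BJ)/def2-SVP to M06-2X/def2-TZVP//B3LYP-D3(BJ)/def2-SVP lowers the barrier, counted from the reactant at its lowest located minimum, by 1.8 kcal/mol.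

That leaves where the step leads. The step shows a reaction energy in electronic energy between the minima at the two ends of the path at B3LYP-D3(BJ)/def2-SVP in the gas phase that comes to -6.1 kcal/mol. The path has a reaction energy in electronic energy between the minima at the two ends of the path at ωB97M-V/def2-TZVP//B3LYP-D3(BJ)/def2-SVP in the gas phase that comes to -8.9 kcal/mol. The two sides have a reaction energy in electronic energy between the separate, relaxed molecules of the two sides at ωB97M-V/def2-TZVP//B3LYP-D3(BJ)/def2-SVP in the gas phase that comes to -7.0 kcal/mol. The blind forecast of -15.0 kcal/mol for the reaction energy in electronic energy between the separate, relaxed molecules of the two sides at ωB97M-V/def2-TZVP//B3LYP-D3(BJ)/def2-SVP in the gas phase was 8.0 kcal/mol too low.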